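In `C(/[C@@H](C)CC)=C(C)\C=C\C1=CC2C(C([C@@](C)(OC(C)=O)C(=O)C=2Cl)=O)=CN1C[CH:3]=[CH2:2].Fc1ccc([C:5]#[N+:4][O-:7])cc1>>C(C)(=C/[C@@H](C)CC)\C=C\C1=CC2C(C([C@@](OC(=O)C)(C(=O)C=2Cl)C)=O)=CN1C[C@H:3]1[CH2:2][C:5](c2ccc(F)cc2)=[N:4][O:7]1`, C2-C5 and C3-O7 have to form, and no bond breaks outright. C2-C3 falls to a single bond and C5-N4 drops to a double bond. In kind, the step is a cycloaddition of a nitrile oxide to a terminal alkene. C2 is the terminal methylene carbon of the alkene, and C3 carries the methylene group attached to the ring nitrogen of the substrate. C5 bears the fluorophenyl ring, and O7 is bonded to N4. In the product C2 is bonded to C5 and C3 to O7. The product holds a new five-membered ring, and the other carbon-carbon double bonds of the substrate stay as drawn. The origin of both geometries and energies is OrbMol v2, which is a neural network potential. The potential approximates ωB97M-V with def2-TZVPD. A small network trained on related steps at the potential's target DFT level corrected geometries and energies alike.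

How far apart are the reacting atoms at the saddle point? The transition state has a C2-C5 length of 2.16 Å and C3-O7 at 2.26 Å. The new ring shows C2-C5 at 1.51 Å in the path's last minimum and C3-O7 at 1.44 Å in the path's last minimum. Throughout, GFN2-xTB gave both the charges and the Wiberg bond orders. How much bonding do the new contacts carry at the saddle point? The optimised structure has a bond order of 0.29 for C2-C5 at the saddle point and a bond order of 0.20 for C3-O7. What of the bonds present in the reactants? The alkene and the nitrile oxide show a bond order of 1.67 for C2-C3 in the transition structure, a bond order of 2.05 for C5-N4 and a bond order of 1.37 for N4-O7. Which partner supplies electrons to the other? In the calculation, the substrate has given up electron density at the saddle point, and the fluorophenyl nitrile oxide has taken up electron density at the transition state.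

What is the barrier, and where does the step finish? Here the zero is the two partners' complex, in gas-phase electronic energy. The computation finds a barrier that comes to 17.3 kcal/mol. The step comes out with a -43.5 kcal/mol reaction energy, between the two end minima. The start is one located arrangement of the partners, in one conformer, which need not be the lowest.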